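How high is the barrier in this molecule? Start with the drawing.

`CC(C)(C)c1nc2cc(S(=O)(=O)CCO)ccc2n1[CH2:1][CH:5]1[CH2:3][CH2:7][O:4][CH2:2][CH2:6]1`

Reading along it, a benzimidazole carries a tert-butyl group on the carbon between its nitrogens, and its benzene ring carries a sulfone with a hydroxyethyl tail. A methylene, C1, leaves a ring nitrogen and ties the benzimidazole to C5 of a saturated ring, with O4 opposite C5. Walk that ring and you get C5-C3-C7-O4-C2-C6, and then C6 bonds back to C5. That ring is the moving part, and the rest of the molecule rides along. The motion is a tetrahydropyran ring moving out of its chair. C1 on C5 is equatorial in the starting chair. The origin of both energies and geometries is OrbMol v2 (a neural network potential).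

The forecaster started from the familiar cost of pushing a cyclohexane-like chair through a half-chair-like crest into a twist-boat. Swapping a methylene for O4 removed some hydrogen eclipsing and softened the torsions around that atom, which looked likely to ease the crest a little, but the shorter carbon-oxygen bonds tightened the ring, and the forecaster judged the net change from the carbocycle to be small. The substituent on C5 sat at the far end from O4 and seemed able to take a pseudo-equatorial site in the twist-boat, adding only a little strain. The benzimidazole and its tert-butyl group crowded C1 and constrained the rotamer about C5-C1, which pointed to some extra gauche contacts as the ring twisted. Dispersion contact between the ring hydrogens and the aromatic system or the tert-butyl group seemed able to offset part of that cost. The sulfone and the hydroxyethyl tail were judged too remote to matter.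

Now for the calculation. A chair stands at the start and a twist-boat at the end. Gas-phase electronic energy is meant, measured from the first minimum. Between them the path crosses a saddle point 10.5 kcal/mol above the start. One initial conformer underlies the barrier. The end lies 5.3 kcal/mol above the start. The twist-boat sits behind a barrier of 5.2 kcal/mol for the way back. The total pucker of the ring is 0.57 Å in the chair, 0.59 Å at the top and 0.78 Å in the twist-boat.

Now the verdicts on the forecast. On the barrier the forecaster offered 10.6 kcal/mol, which is 0.1 kcal/mol too high. The potential approximates ωB97M-V in def2-TZVPD. For end minus start the guess stood at 6.0 kcal/mol, 0.7 kcal/mol too high. The opposite chair lies beyond this step and was left out.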